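A: Look at the groups on the ring in `COC(=O)O[C:2]1=[C:5](C)[C:9](=[O:4])[C:3](=[O:1])[O:6]1>>COC(=O)O[C:2]([C:5](C)=[C:9]=[O:4])=[O:6].[C-:3]#[O+:1]`. The reactant is a five-membered ring of four carbons and one oxygen.

B: What sits on each ring atom?

A: C2 carries a methyl carbonate group through a single-bonded oxygen, and it is joined to the ring oxygen O6 and, by a double bond, to C5. C5 carries a methyl group. C9 is a ketone carbon with O4 on it. C3 is a lactone carbonyl carbon with O1 on it, bonded to C9 and to O6.

B: So two carbonyl carbons stand side by side, C9 and C3, and C3 is the one tied to the ring oxygen. What leaves?

A: C3 and O1 leave as `[C-]#[O+]`, carbon monoxide, and the rest opens to the chain `COC(=O)OC(=O)C(C)=C=O`.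

B: Which bonds does that take?

A: O6-C3 breaks and C3-C9 breaks. Those are the two bonds that C3 has inside the ring, so C3 goes off with O1 as its one partner. C3-O1 ends as the triple bond of carbon monoxide.

B: And the atoms left behind, O6 and C9?

A: O6 stays on C2, and O6-C2 rises to a double bond, so C2 is now a carbonyl carbon. C5-C2 drops to a single bond. C9-C5 rises to a double bond, and C9, with O4 still on it, becomes the middle carbon of a ketene.

B: Does any pair of atoms become newly bonded?

A: None. Every other change is a change of bond order among atoms already joined. The methyl carbonate group stays on C2 and the methyl group stays on C5, on both sides as drawn.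

B: How high is the barrier to this ring opening?

A: Energies are electronic, at B3LYP-D3(BJ)/def2-SVP; the barrier is counted from the minimum at the reactant end of the path; each number in a solvent rests on single points at the gas-phase geometries and is set against the gas phase; 0.5 kcal/mol or less counts as about the same. The calculation finds for this ring opening a barrier of 21.6 kcal/mol in the gas phase.

B: With the conductor-like model, acetonitrile raises the barrier by 2.1 kcal/mol; toluene raises it by 1.2 kcal/mol.

A: With SMD, acetonitrile raises the barrier by 3.4 kcal/mol; toluene raises it by 2.1 kcal/mol.

B: The two continuum models part most for acetonitrile: SMD gives a barrier 1.3 kcal/mol higher than the conductor-like model.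

A: The charges are IAO charges. The labelled atoms are the ring atoms C2, C5, C9, C3 and O6 and the carbonyl oxygens O1 and O4; at them O6-C3 and C3-C9 break, O6-C2 and C9-C5 rise to double bonds, C5-C2 drops to a single bond and C3-O1 becomes a triple bond.

B: The labelled atoms bear about as much charge, whatever its sign, at the transition state as at the reactant end of the path.

A: Of every 100 steps computed alike whose labelled atoms bear about as much charge, signs aside, at the transition state, acetonitrile in the conductor-like model lowers the barrier in 48, leaves it about the same in 35 and raises it in 17: this step is one of the 17 with the higher barrier; in SMD acetonitrile raises this step's barrier.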